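`[Rh+2:2]<-1<-2<-3<-4(<-[cH]5[cH]1[cH]2[cH-]4[cH]35)(<-[n:1]1c(C)nc(cc1-c1nccc[cH:5]1)NCc1ccc(Cl)cc1)[O:4]C(=[O:3])C(C)(C)C`

How high is the barrier when this rhodium complex loses the hydrogen on C5? Let us begin with the drawing.

`[Rh+2:2]<-1<-2<-3<-4(<-[cH]5[cH]1[cH]2[cH-]4[cH]35)(<-[n:1]1c(C)nc(cc1-c1nccc[cH:5]1)NCc1ccc(Cl)cc1)[O:4]C(=[O:3])C(C)(C)C>>[Rh+2:2]<-1<-2<-3<-4<-5([c:5]6c(nccc6)-c6cc(NCc7ccc(cc7)Cl)nc(C)[n:1]56)(<-[O:4]=C([OH:3])C(C)(C)C)<-[cH]5[cH]1[cH]2[cH-]4[cH]35`

An arrow in the drawing marks a ligand atom that lends electrons to the metal, and arrows from neighbouring carbons stand for one side-on hold. OrbMol v2 (a neural network potential) produced the energies and coordinates. At the start Rh2 carries cyclopentadienyl and pivalate. The pivalate sits on Rh2 through O4, with O3 free. N1, a nitrogen of the pyrimidine ring, also sits on Rh2, and the pyridine ring attached to that pyrimidine ring carries C5 and its H5. A methyl group and a chlorobenzyl amino group sit on the pyrimidine ring, the methyl beside N1. At the start C5 touches Rh2, though no bond is drawn. What happens here is a carbon-hydrogen cleavage at rhodium in which a bound carboxylate takes the hydrogen. By the drawing, Rh2-C5 and H5-O3 form, and C5-H5 breaks. The whole is a cation with one charge, taken without a counterion. Only this step of the cycle was calculated. Opening the carboxylate chelate comes before this step and is not in the barrier.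

A forecaster saw a note on the starting form, the drawing and the kind of step, and no number. The forecaster judged the cationic metal electrophilic and little crowded by its small, unsubstituted ring, and noted that N1 held the pyridine ring near, with C5 already touching Rh2, while the pivalate left O3 free as an internal base. Much of the cost of bringing the carbon-hydrogen bond to the metal seemed already paid, and the forecaster pictured a concerted, cyclic proton transfer, eased by a fairly strong base and by the pyridine nitrogen, which made C5-H5 more acidic and the new aryl-metal bond stronger. Against that, the forecaster set some strain from the methyl beside N1 and from planarising the forming metallacycle, and gave the distant amino and chlorobenzyl groups little weight. For the end of the step, the forecaster weighed a strong Rh2-C5 bond and a little charge spreading onto the chelate against the strong carbon-hydrogen bond lost and the neutral pivalic acid, a weaker ligand than carboxylate, and settled on a mildly downhill step. The forecaster pictured a fairly central saddle point, with the metal-carbon bond well advanced and C5-H5 clearly stretched.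

Now for the calculation. OrbMol v2 aims to copy ωB97M-V/def2-TZVPD; a small network trained at this level on like steps corrected the electronic energies. Electronic energies hold no zero-point energy, while a hydrogen moves in this step. Values are gas-phase electronic energy, counted from the starting minimum. The path climbs to a saddle point 6.5 kcal/mol above the start. The path was followed from one initial conformer. On the barrier the forecaster gave 11.0 kcal/mol, which is 4.5 kcal/mol too high. Counted from the start, the final form is 14.3 kcal/mol lower. The guess for end minus start, -3.0 kcal/mol, turned out 11.3 kcal/mol too high.

The geometry comes next, beginning with the hydrogen on its way to O3. H5-O3 is 1.42 Å in the transition structure and 0.98 Å after the step. At the saddle point the angle C5-H5-O3 comes to 163°. Before the step Rh2-O4 is 2.03 Å, at the saddle point 2.06 Å, after the step 2.14 Å. At the transition state the angle N1-Rh2-C5 is 78°, after the step 79°. The angle O4-Rh2-C5 measures 102° at the saddle. Last come the two bonds to which the forecaster gave lengths. Before the step Rh2-C5 is 2.49 Å, at the transition state 2.21 Å, after the step 2.03 Å. For Rh2-C5 at the saddle the guess stood at 2.17 Å, 0.04 Å too short. C5-H5 is 1.08 Å before the step and 1.26 Å at the transition state. On C5-H5 in the transition structure the forecaster gave 1.33 Å, which is 0.07 Å too long.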